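Student: In `n1c2-c(nc1)c(nc(nc2/[NH+:5]=[C:6](/c1ccc(F)cc1)C)NCC)N.c1c[cH:3][c:7](C)[nH:8]1.P(=O)([O-])(Oc1ccccc1)Oc1ccccc1>>n1c2-c(c([NH:5][C@@:6](C)(c3ccc(F)cc3)[C@H:3]3[C:7](C)=[NH+:8]C=C3)nc(NCC)nc2N)nc1.c1c(OP(=O)([O-])Oc2ccccc2)cccc1`, which bonds change, and how far have they changed at the saddle point?

Tutor: The bond that has to form is C6-C3, joining the carbon of the substrate's N5-C6 double bond to a ring carbon of the pyrrole. No bond is drawn as breaking outright.

In kind, the step is an addition of an indole or pyrrole to an iminium ion, with a phosphate beside both.

The drawn bonds shift around the new one: N5-C6 becomes a single bond, C3-C7 drops to a single bond, and C7-N8 becomes a double bond. N5, C3 and N8 each keep their hydrogen, and the diphenyl phosphate stands unchanged on both sides of the arrow.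

Now look at the neighbours. C6 carries a methyl group and a fluorophenyl ring, and N5 ties it to the fused ring system with the amino and ethylamino groups. C3 lies next to C7, which carries the pyrrole's methyl group, and C7 is bonded to N8.

What is open? How far apart are C6 and C3 at the saddle? How far have the neighbouring bonds changed there? How high does the barrier lie, and where does the step lie in energy?

A note for what comes: GFN2-xTB supplied the bond orders, of Wiberg's kind. The saddle point has a C6-C3 length of 2.22 Å at the transition state, with a C6-C3 bond order of 0.29. For the neighbouring bonds, the same structure shows an N5-C6 bond order of 1.34, a C3-C7 bond order of 1.27 and a C7-N8 bond order of 1.39. In the product, the new bond shows C6-C3 at 1.59 Å at the path's product end.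

Now the energies: counting starts at the minimum on the reactant side, in gas-phase free energy (1 atm, 298 K, Grimme's treatment of low modes), save where noted; at the start of the path the molecules form a single complex.

OrbMol v2 (a neural network potential) supplied both geometries and energies.

How high is the climb? The computation finds a barrier of 16.4 kcal/mol. And where does the step lie in energy? It comes with a reaction energy of 6.9 kcal/mol, from one end of the path to the other, where the products remain together as an ion pair. The path was followed from one initial conformer. The potential was fitted to ωB97M-V in def2-TZVPD. To agree with DFT on steps of this kind, the energy of the saddle point was raised by four tenths of a kcal/mol.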